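Which groups sit on the reacting atoms? The reaction as drawn is `CC[C:8](C)=[N+:1]=[N-:2].CCC[C:3]#[C:9]C>>CCC[C:3]1=[C:9](C)[C@@:8](C)(CC)[N:1]=[N:2]1`.

As drawn, from left to right, this step is a 1,3-dipolar cycloaddition of a diazo compound to an alkyne.

The diazo compound `CC[C:8](C)=[N+:1]=[N-:2]` carries a methyl and an ethyl group on C8, the carbon at one end of the chain C8, N1, N2. N1 bears the formal positive charge and N2, the terminal nitrogen, bears the formal negative charge. The alkyne `C[C:9]#[C:3]CCC` is internal: C9 carries a methyl group, C3 carries a propyl group, and the triple bond joins these two carbons.

Which end of the alkyne meets which end of the diazo compound? Two bonds form: C8-C9, to the alkyne carbon with the methyl group, and N2-C3, to the alkyne carbon with the propyl group.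

What becomes of the drawn multiple bonds? C8-N1 drops to a single bond, and C9-C3 drops from a triple to a double bond.

What does the product look like? In `CCC[C:3]1=[C:9](C)[C@@:8](C)(CC)[N:1]=[N:2]1`, C3, C9, C8, N1 and N2 make up a five-membered ring, and neither nitrogen has a formal charge. C8 holds four different substituents, namely methyl, ethyl, C9 and N1, and is a stereocentre with the configuration drawn.

Every structure stays as optimised in the gas phase; a solvent model changes the energy alone; as its zero a barrier has the separated molecules; the barriers told here are electronic energies, all at B3LYP-D3(BJ)/def2-SVP.

For this step a barrier of 12.5 kcal/mol in the gas phase stands beside one of 13.3 kcal/mol in a conductor-like polarizable continuum model of toluene; the shift with the change of medium is +0.8 kcal/mol.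

Looking at all 739 counted steps of this class, the shift of the barrier has +1.0 kcal/mol as its median and +0.1 kcal/mol to +1.7 kcal/mol as the span of eight in ten; this step, itself not counted, lies within that span.

Should a further step of the class come up, the estimate of the barrier in the conductor-like model of toluene is the value in the gas phase plus 1.0 kcal/mol, plus or minus 0.9 kcal/mol, the farthest that the span runs from its median; the margin speaks of the shift alone and leaves open whether the continuum model is right; more than half of the median shift is margin here (0.9 kcal/mol of 1.0 kcal/mol): the direction carries to a further step, the size much less so.

For the step at hand, 12.5 kcal/mol plus 1.0 kcal/mol gives 13.5 kcal/mol; the barrier computed in the conductor-like model of toluene is 13.3 kcal/mol, so that 0.2 kcal/mol lies between the two, inside the margin; had nothing been added, 0.8 kcal/mol would lie between the two.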